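Student: When somebody quotes the barrier of this cycloaddition, which number do they mean?

Let us begin with the structures. The diene `CO[C:3]([CH:5]=[CH2:1])=[CH2:6]` carries a methoxy group on C3, an inner carbon of its four-carbon chain; C1 and C6 are its two methylene ends, and C5 bears only hydrogen. The other molecule, `O=C[C:9](Br)=[CH2:7]`, has a bromine atom and an aldehyde group on C9, while C7 is a plain methylene end. In the product `CO[C:3]1=[CH:5][CH2:1][C@@:9](Br)(C=O)[CH2:7][CH2:6]1` a six-membered ring has closed. C1-C9 forms and C6-C7 forms. C5-C3 rises to a double bond, while C1-C5 drops to a single bond, C3-C6 drops to a single bond and C9-C7 drops to a single bond. The substituted carbon C9 joins C1, the diene end away from the methoxy group, and becomes a stereocentre bearing four different groups. The transition state located for this step is the exo one, with the diene s-cis and the reacting atoms in a ring of six.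

How high does that saddle point lie? From which starting point is the height counted? And what do other levels give on the same geometries? Before any energy, a convention is needed: unless something else is named, an energy here is an electronic energy at ωB97M-V/def2-TZVP on geometries from B3LYP-D3(BJ)/def2-SVP in the gas phase, and a barrier is counted from the separated molecules.

With that convention, the climb to the saddle point comes out as a 15.6 kcal/mol barrier in electronic energy above the separated molecules at ωB97M-V/def2-TZVP//B3LYP-D3(BJ)/def2-SVP in the gas phase.

Now the starting point. Two molecules that approach each other can settle into a complex on the way to the saddle point, and that complex is a zero of its own. Counted from there, the same saddle point stands as a 13.2 kcal/mol barrier in electronic energy above the complex of the two partners at ωB97M-V/def2-TZVP//B3LYP-D3(BJ)/def2-SVP in the gas phase. Both figures describe one structure; only the zero differs.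

Next, the level of theory. Keeping every geometry fixed and recomputing only the energy, on the geometries optimised at B3LYP-D3(BJ)/def2-SVP, the saddle point's and those of the minima on both sides, the barrier in electronic energy above the separated molecules in the gas phase comes to 7.0 kcal/mol at B3LYP-D3(BJ)/def2-SVP, 5.7 kcal/mol at PBE0-D3(BJ)/def2-SVP, 8.5 kcal/mol at PBE0-D3(BJ)/def2-TZVP, 11.6 kcal/mol at ωB97X-D/def2-SVP and 15.6 kcal/mol at ωB97M-V/def2-TZVP.

Each of these can also be stated as a shift against the level that produced the geometries. For the same basis and another functional, going from B3LYP-D3(BJ)/def2-SVP to PBE0-D3(BJ)/def2-SVP//B3LYP-D3(BJ)/def2-SVP, in electronic energy in the gas phase, lowers the barrier, counted from the separated molecules, by 1.2 kcal/mol. With the triple-zeta basis, going from B3LYP-D3(BJ)/def2-SVP to PBE0-D3(BJ)/def2-TZVP//B3LYP-D3(BJ)/def2-SVP, in electronic energy in the gas phase, raises the barrier, counted from the separated molecules, by 1.5 kcal/mol. For the range-separated functional, going from B3LYP-D3(BJ)/def2-SVP to ωB97X-D/def2-SVP//B3LYP-D3(BJ)/def2-SVP, in electronic energy in the gas phase, raises the barrier, counted from the separated molecules, by 4.7 kcal/mol.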